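Start with the groups on and next to the reacting atoms in this reaction: `N#C[C:5]1=[CH:8]C[CH:3]=[CH:4]1.[CH2:6]=[CH2:7]>>N#C[C:5]1=[CH:4][C@@H:3]2C[C@H:8]1[CH2:6][CH2:7]2`. As drawn, from left to right, this step is a Diels-Alder reaction. What does `N#C[C:5]1=[CH:8]C[CH:3]=[CH:4]1` carry? It is a cyclopentadiene ring with a cyano group on C5; C3, C4 and C8 each bear one hydrogen, and a methylene group links C3 to C8. And its partner, `[CH2:6]=[CH2:7]`? That is ethylene, and you can read C6 and C7 as two methylene ends carrying hydrogen alone. Which bonds change? C8-C6 forms, and C3-C7 forms. C6-C7 drops to a single bond. In the five-membered ring, C8-C5 drops to a single bond, C4-C3 drops to a single bond, and C5-C4 rises to a double bond. What is new in the product, `N#C[C:5]1=[CH:4][C@H:3]2[CH2:7][CH2:6][C@@H:8]1C2`? It has a six-membered ring through C3, C4, C5, C8, C6 and C7, the methylene group now bridges C3 and C8, and C3 and C8 each bear one hydrogen and three carbons. The two barriers told here count from the separated molecules; in this class two molecules meet at the saddle point; all at B3LYP-D3(BJ)/def2-SVP, geometries and harmonic frequencies too, as ideal gases at 298.15 K and 1 atm each. From electronic to Gibbs free energy a barrier adds three changes: zero-point energy, thermal enthalpy, and entropy times minus the temperature. For this step the calculation gives 11.6 kcal/mol in electronic energy and 25.5 kcal/mol in free energy: its correction is +13.9 kcal/mol. Taken alone the entropy term amounts to +12.6 kcal/mol; joining two freely moving molecules into one unit at the saddle point trades translation and rotation for vibration. 3,917 of this class's steps give a median correction of +15.0 kcal/mol; their middle four fifths span +14.2 kcal/mol to +15.8 kcal/mol; the step told here lies under that range. To estimate a further step of this class, add 15.0 kcal/mol to its electronic barrier and expect to be within 0.8 kcal/mol, as for at least four in five counted steps. 11.6 kcal/mol plus 15.0 kcal/mol makes 26.6 kcal/mol; computed: 25.5 kcal/mol; the gap, 1.1 kcal/mol, lies outside the margin.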